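Given the step `C(NC([C@@H](N(C1CC1)C(/[CH:8]=[CH:4]/c1ccccc1)=O)c1ccccc1)=O)c1ccccc1.[cH:2]1[cH:5][cH:7]o[cH:3]1>>c1cc(ccc1)[C@@H](C(NCc1ccccc1)=O)N(C1CC1)C(=O)[C@@H:8]1[C@H:4]([C@@H:7]2O[C@H:3]1[CH:2]=[CH:5]2)c1ccccc1`, how high is its barrier, and how long are the two forming bonds at its transition state?

On the left stands the substrate, whose alkene joins C8 and C4: C8 bears the amide carbonyl and C4 bears a phenyl group. The furan has C3 and C7 next to its oxygen, with C5 and C2 between them. On the right, C4-C7 and C8-C3 are new bonds, and the oxygen bridges C3 and C7. C8-C4 becomes single, as do C7-C5 and C2-C3, while C5-C2 turns into a double bond. The reaction is a Diels-Alder reaction.

The forecaster had the structures, the bonds that change, the method and what was asked, and no number. The forecaster reasoned that the furan would be a poor diene because the addition would sacrifice the stabilisation of its ring. The forecaster judged the tertiary amide to be a moderate activator of the alkene. It reasoned that the groups around nitrogen could twist the carbonyl partly out of conjugation. The forecaster thought the phenyl group on C4 would lose its conjugation with the alkene. It expected all this to raise the barrier. The forecaster reasoned that no entropy penalty would enter an electronic energy. It expected dispersion contact between the furan and the substrate's aromatic rings to win back part of the cost. The forecaster concluded with a single figure for the barrier.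

For the transition state, the forecaster reasoned that the carbonyl would polarise the alkene and make C4 the electrophilic end. That should favour advanced bond formation at C4-C7. It expected the phenyl group to oppose this by hindering C4. The forecaster thought the amide at C8 would partly cancel that effect. It guessed a nearly synchronous transition state, and it guessed C4-C7 slightly shorter than C8-C3.

The neural network potential OrbMol v2 yielded both geometries and energies. The potential approximates ωB97M-V/def2-TZVPD. A small network trained on like steps at the potential's target DFT level corrected both geometries and energies. Gas-phase electronic energy is meant, measured from the isolated molecules.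

The calculation returns a barrier that comes to 19.6 kcal/mol. The blind guess of 22.0 kcal/mol for the barrier proved 2.4 kcal/mol too high. The step as drawn has a reaction energy of -14.7 kcal/mol between the separate, relaxed molecules of the two sides. The path was traced from a single starting conformer.

Now the bonds. GFN2-xTB yielded charges and Wiberg bond orders. The alkene of the substrate shows a C8-C4 bond order of 1.42 in the transition state, and the furan ring shows a C7-C5 bond order of 1.31, a C5-C2 bond order of 1.54 and a C2-C3 bond order of 1.32. The two forming bonds carry a C4-C7 bond order of 0.37 and a C8-C3 bond order of 0.34. The optimised product has C4-C7 of length 1.57 Å at the path's product end and a C8-C3 distance of 1.56 Å in the path's last minimum.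

Turning to the lengths, the saddle point has C4-C7 measuring 2.08 Å in the transition structure. The forecast of 2.15 Å for C4-C7 was 0.07 Å too long. The partner bond shows C8-C3 measuring 2.16 Å at the saddle point. The forecast of 2.20 Å for C8-C3 was 0.04 Å too long. The carbonyl group on the alkene lies away from the diene (exo), and the other approach is not told here.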